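Begin at the reactant end of the path, before any bond has started to change. The reaction as drawn is `c1coc([C:9](COC/[CH:1]=[CH:7]/[CH:4]=[CH2:3])=[CH2:8])n1>>c1coc([C@@:9]23COC[C@@H:1]2[CH:7]=[CH:4][CH2:3][CH2:8]3)n1`. As drawn, from left to right, this step is an intramolecular Diels-Alder reaction.

What do you see in that reactant? You see one open chain, and both reacting parts belong to this one molecule. Look along it and you meet four carbons in a row: C1, C7, C4 and C3. C1 and C7 share a double bond, C4 and C3 share a double bond, and a single bond joins C7 to C4. That is your diene. Where is the other reacting part? It is the double bond between C8 and C9.

Now, what sits on these atoms? C3 is a plain methylene end, with two hydrogens and nothing else. C7 and C4 carry one hydrogen each. C1 carries one hydrogen and a methylene group, and that methylene starts the tether. Walk along it with me: methylene, ether oxygen, a second methylene, and then you are at C9. Three atoms therefore link C1 to C9. C9 has no hydrogen at all. Besides the tether it bears an oxazole ring, attached through the ring carbon that stands between the ring oxygen and the ring nitrogen. C8, its partner, is again a plain methylene end.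

Which bonds change? Two bonds form: C3-C8 joins the two methylene ends, and C1-C9 joins the tethered carbons. C7-C1 drops to a single bond. So do C3-C4 and C8-C9. C4-C7 rises to a double bond. Nothing breaks, and no bond of the oxazole ring or of the tether changes as drawn.

What do you have at the product end? The product has two rings fused to each other, a six-membered carbocycle and a five-membered ring containing the ether oxygen. C1-C9 is the bond they share. C9 is now a quaternary carbon, bonded to C1, C8, the tether methylene and the oxazole ring. C1 keeps its hydrogen, and the one remaining double bond of the carbocycle lies between C7 and C4.

A bond's progress is the share made of its change in Wiberg bond order from end to end of the path; the energies, electronic, in the gas phase, at B3LYP-D3(BJ)/def2-SVP, count from the minimum at the reactant end of the path. The barrier comes to 15.8 kcal/mol, the reaction energy to -36.7 kcal/mol. At the saddle point C3-C8 measures 2.11 Å (bond order 0.44) and C1-C9 measures 2.43 Å (bond order 0.24). There the two forming bonds have come 34% of their way on the mean; in its class, 166 steps computed alike, the median is 35% and eight of ten lie between 33% and 38%: this step lies at the lower edge of that span, within a point of its end. These steps split at their median reaction energy, -36.3 kcal/mol: the more downhill half has its saddle points at a median of 34%, the other half at 37%: in this class the bonds have come less far at the saddle points of the more downhill steps; this step is of the more downhill half. Its class beside two others computed alike, in the order of their median reaction energies; each gives that median and the median of how far the bonds have come at the saddle points: this step's class, 166 steps: -36.3 kcal/mol, 35%; a 1,3-dipolar cycloaddition of a nitrone to an alkene, 415 steps: -20.9 kcal/mol, 39%; an ester pyrolysis (syn elimination of an acid from a carboxylic or carbonic ester), 54 steps: +9.6 kcal/mol, 53%. A next step of this step's class has 3 points to allow for around the class's median: eight of ten or more of its steps keep within that; less far the more downhill that next step is.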